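Which bonds have to be made and broken in `Fc1ccccc1[C:1]#[N+:7][S-:9].CO[C:3]#[CH:8]>>CO[c:3]1[c:1](-c2ccccc2F)[n:7][s:9][cH:8]1`, and what stands at each reacting atom? As drawn, from left to right, this step is a 1,3-dipolar cycloaddition of a nitrile sulfide to an alkyne.

C1-C3 and S9-C8 are the two bonds to be made. C1-N7 and C3-C8 are each drawn as triple bonds in the reactants, and each of them drops in order on the way to the product. The list of bonds to break is empty.

The nitrile sulfide is a chain of three reacting atoms, C1, N7 and S9, in that order. N7 stands in the middle, bonded to both ends, and carries a formal positive charge, while S9 carries a formal negative charge. S9 has no substituent. C1 bears a phenyl ring of six carbons with fluorine on the ortho carbon, next to the point of attachment. Neither the ring nor the fluorine takes part in any bond change.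

The alkyne is methoxyacetylene, with C3 and C8 as its two reacting carbons. C3 bears the methoxy group through its oxygen. C8 is the terminal carbon and bears one hydrogen. The methoxy group and that hydrogen stay in place.

The pairing as drawn joins the carbon end of the nitrile sulfide to the methoxy-bearing alkyne carbon, and its sulfur end to the hydrogen-bearing alkyne carbon.

The product is a neutral isothiazole: a new five-membered ring closes through C1, N7, S9, C8 and C3, with C1 now bearing the fluorophenyl group, and the formal charges on N7 and S9 are gone.

Barriers from the separated molecules, in electronic energy, in the gas phase, on geometries optimised at B3LYP-D3(BJ)/def2-SVP. From M06-2X/def2-TZVP to ωB97M-V/def2-TZVP this step's barrier goes from 14.0 kcal/mol to 11.6 kcal/mol: by -2.4 kcal/mol. In its class, 298 steps computed alike, the same change comes to -1.8 kcal/mol in the median and to between -2.5 kcal/mol and -1.2 kcal/mol in eight of ten: this step lies inside that span. A next step of this class computed alike: its barrier at M06-2X/def2-TZVP plus the class's median, give or take 0.7 kcal/mol, is what to expect at ωB97M-V/def2-TZVP: it held in eight of ten or more of these steps. Tried on this step: 12.2 kcal/mol expected, 11.6 kcal/mol found at ωB97M-V/def2-TZVP: off by 0.6 kcal/mol, inside the allowance.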